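`C[N-:5][N+:3]#[C:4]C(F)(F)F.C[C:1]#[C:7]c1ccoc1`

Note to self: pin down what "the barrier" means for this one saddle point. Look at the reacting atoms. N5 carries a methyl group and the formal negative charge, and its neighbour N3 carries the formal positive charge. N3 is triply bonded to C4, and C4 carries the trifluoromethyl group. In the other partner the triple bond runs between C1, which carries a methyl group, and C7, which carries a furan ring.

As drawn: `C[N-:5][N+:3]#[C:4]C(F)(F)F.C[C:1]#[C:7]c1ccoc1>>C[n:5]1[n:3][c:4](C(F)(F)F)[c:7](-c2ccoc2)[c:1]1C`.

As drawn, from left to right, this step is a 1,3-dipolar cycloaddition of a nitrile imine to an alkyne.

Two bonds form, C4-C7 and N5-C1. The drawn product has a new ring of five atoms, N5, N3, C4, C7 and C1, with one methyl group on N5, the trifluoromethyl group on C4, the furan ring on C7 and the other methyl group on C1.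

Open points: how high is the saddle point above the two partners? Does that number stay put when the same structures go to other levels? What does a continuum solvent do to it? And where does the step end up?

Convention comes before any number. Here the level is ωB97M-V/def2-TZVP//B3LYP-D3(BJ)/def2-SVP in the gas phase, energies are told in electronic energy and a barrier is measured from the separated molecules, save where something else is named. The two partners face a 10.5 kcal/mol barrier in electronic energy above the separated molecules at ωB97M-V/def2-TZVP//B3LYP-D3(BJ)/def2-SVP in the gas phase.

That figure is one correct answer among several. Now swap the level and leave the geometries alone: keeping the structures of the saddle point and of the minima on both sides as B3LYP-D3(BJ)/def2-SVP gave them, the barrier in electronic energy above the separated molecules in the gas phase is 6.1 kcal/mol at B3LYP-D3(BJ)/def2-SVP, 9.9 kcal/mol at B3LYP-D3(BJ)/def2-TZVP, 6.2 kcal/mol at PBE0-D3(BJ)/def2-SVP, 9.0 kcal/mol at ωB97X-D/def2-SVP and 10.5 kcal/mol at ωB97M-V/def2-TZVP.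

Next, each level against the one that produced the geometries. Staying with the same functional and changing the basis set, from B3LYP-D3(BJ)/def2-SVP to B3LYP-D3(BJ)/def2-TZVP//B3LYP-D3(BJ)/def2-SVP the barrier, counted from the separated molecules, rises by 3.8 kcal/mol; both barriers are in electronic energy in the gas phase. Changing the functional and keeping the basis set, from B3LYP-D3(BJ)/def2-SVP to PBE0-D3(BJ)/def2-SVP//B3LYP-D3(BJ)/def2-SVP the barrier, counted from the separated molecules, moves by 0.1 kcal/mol: the two values count as about the same; both barriers are in electronic energy in the gas phase. With another functional on that same basis set, from B3LYP-D3(BJ)/def2-SVP to ωB97X-D/def2-SVP//B3LYP-D3(BJ)/def2-SVP the barrier, counted from the separated molecules, rises by 2.9 kcal/mol; both barriers are in electronic energy in the gas phase.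

Last, continuum solvent goes in, one model at a time. The barrier, counted from the separated molecules, rises by 2.0 kcal/mol on the way from the gas phase into a conductor-like polarizable continuum model of acetonitrile, at B3LYP-D3(BJ)/def2-SVP, in electronic energy. Switching the model for that same solvent, the barrier, counted from the separated molecules, rises by 2.4 kcal/mol on the way from the gas phase into the SMD (solvation model based on density) continuum model of acetonitrile, at B3LYP-D3(BJ)/def2-SVP, in electronic energy. Now the second solvent: the barrier, counted from the separated molecules, rises by 1.2 kcal/mol on the way from the gas phase into a conductor-like polarizable continuum model of toluene, at B3LYP-D3(BJ)/def2-SVP, in electronic energy. Again with the other model, the barrier, counted from the separated molecules, rises by 1.8 kcal/mol on the way from the gas phase into the SMD (solvation model based on density) continuum model of toluene, at B3LYP-D3(BJ)/def2-SVP, in electronic energy.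

Where does the step lead? The path ends with a -112.1 kcal/mol reaction energy in electronic energy between the minima at the two ends of the path at ωB97M-V/def2-TZVP//B3LYP-D3(BJ)/def2-SVP in the gas phase. The step shows a -107.8 kcal/mol reaction energy in electronic energy between the minima at the two ends of the path at B3LYP-D3(BJ)/def2-SVP in the gas phase.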